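In `c1cc([C:7]#[CH:1])co1.C[BH:3]C>>C[B:3](C)[C:7](c1ccoc1)=[CH2:1]` the bonds to make are C7-B3 and C1-H3, and the bond to break is B3-H3. That is two forming and one breaking, all among four atoms: C7, C1, B3 and H3.

Going through the partners for later me. On the left stands a furan, a five-membered ring of four carbons and one oxygen, with an ethynyl group on one ring carbon. That ring carbon is not bonded to the oxygen; the shortest way from it to the oxygen runs over two ring bonds. The other partner is dimethylborane, where B3 carries two methyl groups and H3. The product is a vinylborane.

The step drawn here, read from left to right, is a hydroboration of an alkyne by a free monomeric borane, boron and hydrogen adding to one side over four centres.

Now atom by atom, reading only the drawings. C7 is the inner alkyne carbon, the one joined to the furan ring. C1 is the terminal alkyne carbon, and it carries one hydrogen of its own, which is still there in the product. C7-C1 is triple in the alkyne and double in the product.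

Boron ends up on C7, the carbon with the ring on it. H3 ends up on C1, the carbon with only a hydrogen on it. In the product C7 therefore has three neighbours: C1, B3 and the ring carbon. C1 has become a methylene end, with the former H3 and its original hydrogen beside C7.

B3 has three neighbours on both sides of the arrow. The two methyl groups stay on it throughout, and the third neighbour is H3 on the left and C7 on the right. So the reacting boron bears two methyl groups next to the reacting hydrogen, and the reacting inner carbon bears the furan ring. The ring keeps the same atoms and the same connections on both sides, and none of its bonds is among those that form or break.

Energies are electronic, at B3LYP-D3(BJ)/def2-SVP in the gas phase, counted from the complex of the two partners; how far a bond has come means the share made of its change in Wiberg bond order between the path's two ends. The barrier comes to 6.8 kcal/mol, the reaction energy to -45.8 kcal/mol. The saddle point has C7-B3 at 1.91 Å (bond order 0.42), C1-H3 at 1.98 Å (bond order 0.07) and B3-H3 at 1.23 Å (bond order 0.83). On the mean the three forming and breaking bonds have come 21% of their way at the saddle point; the 92 steps of its class computed alike show a median of 28%, eight of ten between 21% and 34%: this step lies at the lower edge of that span, within a point of its end. Of these steps the half with a reaction energy of -48.9 kcal/mol or under has its saddle points at a median of 26%, the other half at 29%: 3 points apart, the more downhill half the less far along, but step by step the tie is weak (a correlation of +0.27 between reaction energy and progress; under +0.50): in this class the two halves do not part clearly; this step is of the less downhill half. Three classes, computed alike and ordered by their median reaction energies, each with that median and, behind it, the median of how far the bonds have come at its saddle points: this step's class, 92 steps: -48.9 kcal/mol, 28%; an uncatalysed four-centre hydrosilylation of carbon dioxide, 44 steps: -12.1 kcal/mol, 49%; a cheletropic loss of sulfur dioxide from a 3-sulfolene to a diene, 495 steps: +1.0 kcal/mol, 54%. A next step of this step's class has 7 points to allow for around the class's median: eight of ten or more of its steps keep within that. At the more reliable ωB97M-V/def2-TZVP the median reaction energy for the cheletropic loss of sulfur dioxide from a 3-sulfolene to a diene would be about +14 kcal/mol in place of +1.0 kcal/mol.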